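Which bonds have to be made and broken in `C/[CH:6]=[CH:5]/[CH:4]=[CH:9]/CO.O=C1OC[CH:2]=[CH:8]1>>C[C@H:6]1[CH:5]=[CH:4][C@@H:9](CO)[C@H:8]2C(=O)OC[C@@H:2]12`? Look at the labels with me. C6-C2 forms, and C9-C8 forms. Nothing breaks outright, but the drawing asks for more than those two new bonds: C6-C5 drops to a single bond, C4-C9 drops to a single bond, C2-C8 drops to a single bond, and C5-C4 rises to a double bond. Where do the groups stand? C6 carries the methyl group and C9 carries the hydroxymethyl group, while C2 and C8 belong to a five-membered ring that also holds the ester group. The product has a new ring of six atoms, C6, C5, C4, C9, C8 and C2, fused to that five-membered ring.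

As drawn, from left to right, this step is a Diels-Alder reaction.

Where does the geometry come from? The saddle point and the minima on both sides were optimised at B3LYP-D3(BJ)/def2-SVP, and every other level you meet here is a single point on those geometries. At the saddle point the reacting atoms form a ring of six atoms, and the arrangement is endo. Now two questions are open for you. What does a change of level do to the barrier of this one saddle point? And how high is that barrier at each level?

Start with the convention. Unless something else is named, barriers are counted from the separated molecules and given in electronic energy, in the gas phase, at B3LYP-D3(BJ)/def2-SVP.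

Take M06-2X/def2-TZVP first, as a single point. In the calculation, going from B3LYP-D3(BJ)/def2-SVP to M06-2X/def2-TZVP//B3LYP-D3(BJ)/def2-SVP, in electronic energy in the gas phase, raises the barrier, counted from the separated molecules, by 8.1 kcal/mol. Now turn to ωB97M-V/def2-TZVP, the second single point. Again from the calculation, going from B3LYP-D3(BJ)/def2-SVP to ωB97M-V/def2-TZVP//B3LYP-D3(BJ)/def2-SVP, in electronic energy in the gas phase, raises the barrier, counted from the separated molecules, by 8.5 kcal/mol.

So what are the barriers themselves? As computed, with the saddle point and the minima on both sides kept as optimised at B3LYP-D3(BJ)/def2-SVP, the barrier in electronic energy above the separated molecules in the gas phase comes to 5.0 kcal/mol at B3LYP-D3(BJ)/def2-SVP, 13.1 kcal/mol at M06-2X/def2-TZVP and 13.5 kcal/mol at ωB97M-V/def2-TZVP.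

What about the two ends of the path, the separate molecules on the left and the product on the right? The calculation starts with a reaction energy of -42.3 kcal/mol between the separate, relaxed molecules of the two sides, in electronic energy at B3LYP-D3(BJ)/def2-SVP in the gas phase. The first single point gives a reaction energy of -39.8 kcal/mol between the separate, relaxed molecules of the two sides, in electronic energy at M06-2X/def2-TZVP//B3LYP-D3(BJ)/def2-SVP in the gas phase. The second brings a reaction energy of -42.7 kcal/mol between the separate, relaxed molecules of the two sides, in electronic energy at ωB97M-V/def2-TZVP//B3LYP-D3(BJ)/def2-SVP in the gas phase.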